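`c1ccc([C:6]([O:8][CH2:5][CH:2]=[CH2:4])=[S:1])cc1`

What exactly changes between the two sides of this step, atom by atom?

Let us read the drawing, where a phenyl ring sits on C6 and an allyl group sits on O8: `c1ccc([C:6]([O:8][CH2:5][CH:2]=[CH2:4])=[S:1])cc1>>c1ccc([C:6](=[O:8])[S:1][CH2:4][CH:2]=[CH2:5])cc1`. The step drawn here, read from left to right, is a [3,3] rearrangement of an O-allylic thiono compound to the S-allylic thiolo compound, drawn as one step.

On the left stands the allyl ester of thionobenzoic acid. S1 is the end atom of its thiocarbonyl group, with no bond to the chain. O8 holds the allyl chain at the methylene carbon C5, and the far alkene end, C4, is a terminal methylene. On the right stands the allyl ester of thiobenzoic acid, whose ester link runs through sulfur. S1 holds the chain at C4, the alkene end is now C5, and O8 is the end atom of a carbonyl group, with no bond to the chain.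

Set the two sides next to each other. S1-C4 forms, joining sulfur to the carbon that was the alkene end. O8-C5 breaks, parting oxygen from the carbon that held it. C6-O8 rises to a double bond, while S1-C6 drops to a single bond. C5-C2 rises to a double bond, while C2-C4 drops to a single bond. C4 and C5 each carry two hydrogens, C2 carries one, and none of the three bears a substituent.

The class is one in which one molecule becomes another; a reaction energy here is the product side's energy less the reactant side's, taken between the reactant and the product, each at its lowest located minimum; the level is B3LYP-D3(BJ)/def2-SVP in the gas phase, for geometries and harmonic frequencies too. In electronic energy the reaction energy is -10.9 kcal/mol, with zero-point energy -11.7 kcal/mol: this step's correction comes to -0.8 kcal/mol. Every vibration keeps some energy even at absolute zero, its zero-point energy; the number of molecules stays the same, so no free motion is traded for vibration: the correction comes from vibrations that have grown stiffer or softer. Across all classes, over 14,077 computed steps in which one molecule becomes another (none larger than 26 non-hydrogen atoms), the middle one of the corrections is 0.0 kcal/mol; four in five stay between -0.9 kcal/mol and +1.8 kcal/mol; without a class to go by, the estimate is the electronic reaction energy itself, give or take 1.8 kcal/mol. Narrowed to this class (344 counted steps) the median correction is -0.8 kcal/mol and four in five fall between -1.0 kcal/mol and -0.7 kcal/mol; this step's own correction lies inside that range. On a further step of the class the estimate of the reaction energy with zero-point energy is its electronic reaction energy less 0.8 kcal/mol, give or take 0.2 kcal/mol (how far that range reaches from its median); both margins are on the correction between the two kinds of energy, neither on the level's own error. Worked on this step, the rule by the count of molecules keeps -10.9 kcal/mol; computed: -11.7 kcal/mol; 0.8 kcal/mol apart, inside the count's margin of 1.8 kcal/mol. With the class's median, -10.9 kcal/mol less 0.8 kcal/mol, the estimate for this step, -11.7 kcal/mol, meets the computed value to the tenth; of the two the class's rule lands nearer.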